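For the step `CC(=O)[C:6](C)=[N+:3]=[N-:4].C[C:2]#[C:5]C1CCC1>>CC(=O)[C@@:6]1(C)[N:3]=[N:4][C:2](C)=[C:5]1C1CCC1`, what barrier and reaction energy does each level of theory give, and how far does each barrier stand from that of the level used for the geometries?

C6 of the diazo compound carries a methyl group and an acetyl group and is bonded to N3, which is bonded to the terminal N4. In the alkyne, C2 carries a methyl group and C5 a cyclobutyl group. Two bonds form, C6-C5 and N4-C2, so C6, N3, N4, C2 and C5 close a five-membered ring in the product. C6-N3 drops to a single bond. C5-C2, drawn triple in the alkyne, stands as a double bond in the product. The step drawn here, read from left to right, is a 1,3-dipolar cycloaddition of a diazo compound to an alkyne.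

The saddle point and the minima on both sides were optimised at B3LYP-D3(BJ)/def2-SVP, and every other level is a single point on those geometries. At the saddle point the reacting atoms form a ring of five atoms, and the arrangement is s-trans: the oxygen of the carbonyl group on C6 lies on the side of its bond to C6 away from the double bond C6-N3. How high is the barrier at each level? What reaction energy does each level give? By how much does each single point differ from the geometry's own level?

What follows is electronic energy at B3LYP-D3(BJ)/def2-SVP in the gas phase, with each barrier counted from the separated molecules, wherever nothing else is named. The geometry's own level yields a barrier of 14.0 kcal/mol at B3LYP-D3(BJ)/def2-SVP in the gas phase, in electronic energy, above the separated molecules. The first single point supplies a barrier of 16.5 kcal/mol at M06-2X/6-31G(d)//B3LYP-D3(BJ)/def2-SVP in the gas phase, in electronic energy, above the separated molecules. The second single point supplies a barrier of 17.9 kcal/mol at ωB97M-V/def2-TZVP//B3LYP-D3(BJ)/def2-SVP in the gas phase, in electronic energy, above the separated molecules.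

Now the reaction energies. The geometry's own level yields a -45.3 kcal/mol reaction energy at B3LYP-D3(BJ)/def2-SVP in the gas phase, in electronic energy, between the separate, relaxed molecules of the two sides. The first single point supplies a -50.7 kcal/mol reaction energy at M06-2X/6-31G(d)//B3LYP-D3(BJ)/def2-SVP in the gas phase, in electronic energy, between the separate, relaxed molecules of the two sides. The second single point supplies a -49.4 kcal/mol reaction energy at ωB97M-V/def2-TZVP//B3LYP-D3(BJ)/def2-SVP in the gas phase, in electronic energy, between the separate, relaxed molecules of the two sides.

What remains is the shift of each barrier against the geometry's own level. In electronic energy in the gas phase, the change from B3LYP-D3(BJ)/def2-SVP to M06-2X/6-31G(d)//B3LYP-D3(BJ)/def2-SVP raises the barrier, counted from the separated molecules, by 2.5 kcal/mol. For the second single point, in electronic energy in the gas phase, the change from B3LYP-D3(BJ)/def2-SVP to ωB97M-V/def2-TZVP//B3LYP-D3(BJ)/def2-SVP raises the barrier, counted from the separated molecules, by 3.9 kcal/mol.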